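The groups on and next to the reacting atoms can be read straight from the drawing: `CC(C)([C:2](N)=[O:7])[CH:6]([OH:4])[CH3:8]>>CC(C)([C:2](N)([OH:7])[CH3:8])[CH:6]=[O:4]`. What changes in this step is this: a carbon-carbon bond forms, a hydrogen-oxygen bond forms, a carbon-carbon bond breaks, a hydrogen-oxygen bond breaks, a carbon-oxygen single bond becomes a double bond and a carbon-oxygen double bond becomes a single bond; the class of this step holds steps that start from one molecule, taken from two public data sets and computed anew, that share one pattern of such changes with it. Membership goes by the changing bonds and by which of them share an atom, not by what else the molecule bears; the largest member has 10 non-hydrogen atoms.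

The starting molecule is a primary amide with an alcohol further along the chain. Its carbonyl carbon C2 carries the amino group and the double bond to O7, and has no hydrogen on it. C2 is joined to an unlabelled carbon that bears two methyl groups, and that same carbon is joined to C6. C6 carries one hydrogen, the methyl carbon C8 and the hydroxyl group, whose oxygen is O4 and whose hydrogen is H4.

The methyl group C8 passes from C6 to C2: C6-C8 breaks and C8-C2 forms. H4 passes from O4 to O7: O4-H4 breaks and O7-H4 forms. C6-O4 rises to a double bond, and C2-O7 drops to a single bond. At the saddle point C2, O7, H4, O4, C6 and C8 form a ring of six atoms. The product has a new aldehyde group at C6, which now bears one hydrogen and the double bond to O4. C2 now bears an amino group, a hydroxyl group and a methyl group on one carbon.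

On geometries from B3LYP-D3(BJ)/def2-SVP throughout: electronic energies in the gas phase, with barriers from the minimum at the reactant end of the path. From B3LYP-D3(BJ)/def2-SVP to ωB97M-V/def2-TZVP this step's barrier goes from 71.3 kcal/mol to 75.9 kcal/mol: by +4.6 kcal/mol. That move has a median of +4.3 kcal/mol in its class (178 steps computed alike) and runs from +1.9 kcal/mol to +7.0 kcal/mol in eight of ten: this step lies inside that span. The rule to carry over to a next step of this class computed alike: barrier at B3LYP-D3(BJ)/def2-SVP plus the class's median gives the barrier at ωB97M-V/def2-TZVP, within 2.7 kcal/mol for eight of ten or more of the steps counted. Left as it stands, this step's 71.3 kcal/mol at B3LYP-D3(BJ)/def2-SVP lies 4.6 kcal/mol from its barrier at ωB97M-V/def2-TZVP; once the median is added the distance is 0.3 kcal/mol (the sum: 75.6 kcal/mol): within the allowance. This step is itself among the 178 steps counted.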